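Read as drawn, the case turns on one group at one diene terminus. The fluoro member is `F/[CH:6]=[CH:8]/[CH:9]=[CH2:5].CO/[CH:2]=[CH:7]/C#N>>CO[C@@H:2]1[CH2:5][CH:9]=[CH:8][C@@H:6](F)[C@H:7]1C#N`, and the methyl member has the diene `[CH2:5]=[CH:9]/[CH:8]=[CH:6]/C` in place of `[CH2:5]=[CH:9]/[CH:8]=[CH:6]/F`. Both members share the dienophile `CO/[CH:2]=[CH:7]/C#N`, which carries a methoxy group on C2 and a cyano group on C7. C5 is the unsubstituted methylene end of the diene, and C6 is its other end, bearing the fluorine or the methyl group. Two bonds form, C5-C2 and C6-C7, and a ring of six atoms closes. C9-C8 rises to a double bond, C5-C9 drops to a single bond, C8-C6 drops to a single bond and C2-C7 drops to a single bond. The varied group therefore stands directly on an atom that gains a bond, and that bond goes to C7, the carbon with the cyano group.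

The forecaster reasoned that the methoxy group would blunt the pull of the cyano group, which would leave the barrier sensitive to the donor power of the diene. A methyl group on C6 was expected to raise the donor orbital of the diene and to ease bonding to C7. The forecaster judged fluorine on C6 to be roughly neutral, its lone pairs offset by its pull through the sigma framework. The forecaster concluded that the methyl member would have the lower barrier by a small margin.

Unless something else is named, barriers are counted from the separated molecules and given in electronic energy, in the gas phase, at ωB97M-V/def2-TZVP//B3LYP-D3(BJ)/def2-SVP. The members are compared by their endo transition states, and the exo ones are left out. The blind forecast that the methyl member would have the lower barrier does not hold: the barrier in electronic energy above the separated molecules at ωB97M-V/def2-TZVP//B3LYP-D3(BJ)/def2-SVP in the gas phase for the fluoro member, 24.4 kcal/mol, is lower than that for the methyl member, 26.2 kcal/mol. As to the size of the gap, the blind forecast of 1.5 kcal/mol for the gap by which the methyl member would lie below the other, both barriers taken in electronic energy above the separated molecules at ωB97M-V/def2-TZVP//B3LYP-D3(BJ)/def2-SVP in the gas phase, came out 3.3 kcal/mol too large. In the calculation, the barrier in electronic energy above the separated molecules at ωB97M-V/def2-TZVP//B3LYP-D3(BJ)/def2-SVP in the gas phase of the fluoro member lies 1.8 kcal/mol below that of the methyl member.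

The transition states come next, with the question of how far each forming bond has come. The bond orders are of Wiberg's kind, in the IAO basis, at B3LYP-D3(BJ)/def2-SVP. The group was changed on C6. The bond to examine now is C6-C7. The two members are about the same in the mean share of their change in bond order that the two forming bonds have made and the share of its change in bond order that C6-C7 has made, all at the transition state. At the other end of the diene, the share of its change in bond order that C5-C2 has made at the transition state of the fluoro member, 37%, is smaller than that at the transition state of the methyl member, 44%. Within the fluoro member, C5-C2 and C6-C7 are about equally far along at the transition state of the fluoro member. For the evenness of the two bonds, the synchronicity at the transition state of the fluoro member, 0.98, is larger than that at the transition state of the methyl member, 0.88. On the position along the path, the transition state is early in both members.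

The step ends in the ring products, such as `CO[C@@H]1CC=C[C@@H](F)[C@H]1C#N`, and the reaction energy in electronic energy between the separate, relaxed molecules of the two sides at ωB97M-V/def2-TZVP//B3LYP-D3(BJ)/def2-SVP in the gas phase for the methyl member, -39.7 kcal/mol, and that for the fluoro member, -40.3 kcal/mol, are about the same. Finally, the calculation also finds that the barrier in electronic energy above the separated molecules at B3LYP-D3(BJ)/def2-SVP in the gas phase for the methyl member, 20.4 kcal/mol, is higher than that for the fluoro member, 18.8 kcal/mol.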